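`COC(=O)[C:9]1=[C:1](C)[CH2:8][S@:2](=O)[O:7][CH2:6]1>>COC(=O)[C:9]([C:1](C)=[CH2:8])=[CH2:6].O=[S:2]=[O:7]`

`C[C:1]1=[C:9](F)[CH2:6][O:7][S@:2](=O)[CH2:8]1>>C[C:1]([C:9](F)=[CH2:6])=[CH2:8].O=[S:2]=[O:7]`

As drawn, from left to right, either reaction is a retro-hetero-Diels-Alder loss of sulfur dioxide from a sultine to a diene.

Both the methoxycarbonyl member and the fluoro member start from the same kind of six-membered ring, made of C9, C1, C8, S2, O7 and C6, with a double bond between C9 and C1. In each, C1 carries a methyl group, C8 and C6 are methylene carbons, and S2 carries an oxygen outside the ring as well as the ring oxygen O7. In both reactions C8-S2 and C6-O7 break, and no two separate atoms join. C8-C1 rises to a double bond, C9-C6 rises to a double bond, and C1-C9 drops to a single bond. O7-S2 rises to a double bond. S2 leaves with both its oxygens as sulfur dioxide, and C8, C1, C9 and C6 remain as an open-chain diene with the methyl group on C1. The one change is the group on C9: a methoxycarbonyl group in the methoxycarbonyl member, a fluorine atom in the fluoro member. C9 keeps that group and both its carbon neighbours, and it stands next to C6, the carbon that loses O7.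

At 1.0 kcal/mol or less a gap counts as too close to call; no structure is optimised anew in the solvent model: the geometries are the gas-phase ones; the barriers are given in electronic energy, all of them at B3LYP-D3(BJ)/def2-SVP; the two barriers have the same kind of zero: the reactant at its lowest located minimum.

In the gas phase one finds a barrier of 18.9 kcal/mol for the methoxycarbonyl member and of 22.2 kcal/mol for the fluoro member: the methoxycarbonyl member has the lower barrier, by 3.3 kcal/mol.

In a conductor-like polarizable continuum model of toluene the calculation gives 19.5 kcal/mol for the methoxycarbonyl member and 22.0 kcal/mol for the fluoro member; between the two lies a gap of 2.5 kcal/mol, the methoxycarbonyl member being the lower.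

With the change of medium the methoxycarbonyl member's barrier moves by +0.6 kcal/mol and the fluoro member's by -0.2 kcal/mol; the fluoro member's barrier less the methoxycarbonyl member's makes a gap of +3.3 kcal/mol before the change and of +2.5 kcal/mol after, a move of 0.8 kcal/mol.

For the 306 pairs counted in this class, which 266 reactions make up, a single barrier moves by a median of 0.3 kcal/mol, the gap of a pair by a median of 0.2 kcal/mol, signs left aside; eight of ten gaps stay within 0.5 kcal/mol; the order that is called in the gas phase, in 158 pairs, stands in the conductor-like model of toluene in 148, is turned round in none and is too close to call in 10; the class's count takes in this pair too.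

For a further pair of this class, carry the gap over from the gas phase to the conductor-like model of toluene unchanged and allow 0.5 kcal/mol, which covers eight cases of ten; a barrier by itself moves by 0.3 kcal/mol in the median, more than a gap (0.2 kcal/mol) but less than twice as far; how true the continuum model is lies outside these numbers.

With 0.8 kcal/mol, the move of this pair's gap lies beyond the allowance of 0.5 kcal/mol; the pair's order holds: the methoxycarbonyl member has the lower barrier in the gas phase and in the conductor-like model of toluene.

How often such an estimate holds was counted on some computed cases of the class; for further cases it may hold less often.

Each member's transition state is the exo one; the endo paths are not compared here.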